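The bonds to be made and broken can be read from the reaction as drawn: `C=N[C:3](C)([CH3:4])[CH2:6][CH:2]=[O:5]>>[OH:5][CH:2]=[CH2:6].C=N[C:3](C)=[CH2:4]`. Sorted by what happens to the bonds, this step stands with steps that start from one molecule, from two public data sets, recomputed alike, in which likewise a hydrogen-oxygen bond forms, a carbon-carbon bond breaks, a carbon-hydrogen bond breaks, two carbon-carbon single bonds become double bonds and a carbon-oxygen double bond becomes a single bond. The sorting looks at the changing bonds and at which of them share an atom, at nothing beyond in the molecule; the members hold up to 10 non-hydrogen atoms.

O5-H4 forms and C4-H4 breaks, with H4 passing from carbon C4 to the aldehyde oxygen O5. C3-C6 breaks, and this cut splits the one starting molecule into two. C3-C4 rises to a double bond, C2-C6 rises to a double bond, and C2-O5 drops to a single bond. In the starting molecule, C2 is the aldehyde carbon, bearing O5 and one hydrogen. C6 is a methylene carbon linking C2 to C3. C3 carries no hydrogen: its four neighbours are C4, C6, an unlabelled methyl group and the nitrogen of an imine, whose far end is a methylene carbon. C4 is a methyl carbon, and H4 is one of its three hydrogens. At the saddle point the reacting atoms H4, O5, C2, C6, C3 and C4 form a ring of six atoms. One product is vinyl alcohol, an enol with its hydroxyl group on C2. The other is an imine whose C3 now bears a terminal methylene group, C4.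

Barriers from the minimum at the reactant end of the path, in electronic energy, in the gas phase, on geometries optimised at B3LYP-D3(BJ)/def2-SVP. At B3LYP/def2-SVP this step's barrier is 49.8 kcal/mol, at B3LYP-D3(BJ)/def2-SVP 49.7 kcal/mol: a move by -0.1 kcal/mol. Eight of ten of the 32 steps of its class computed alike show a move between -1.2 kcal/mol and -0.2 kcal/mol, with a median of -0.8 kcal/mol: this step lies over the upper end of that span. The barrier at B3LYP-D3(BJ)/def2-SVP of a next step computed alike is estimated by its barrier at B3LYP/def2-SVP with the class's median added, give or take 0.6 kcal/mol: of the steps counted, eight of ten or more bear that out. This step itself: 49.8 kcal/mol at B3LYP/def2-SVP against 49.7 kcal/mol at B3LYP-D3(BJ)/def2-SVP, 0.1 kcal/mol apart; with the median added 49.0 kcal/mol, 0.7 kcal/mol apart: outside the allowance; for this one step adding the median widens the miss. This step is one of the 32 steps counted. On the same geometries the more reliable ωB97M-V/def2-TZVP gives this step a barrier of 58.3 kcal/mol.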